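At the reactant end of the path, before any bond has started to change, the system consists of two neutral molecules: methanol `CO` and the aldehyde `C[C@@H](C=O)C1OCCO1`. The reaction as drawn is `[CH3:5][OH:3].C[C@H](C1OCCO1)[CH:7]=[O:9]>>[CH2:5]=[O:3].C[C@H](C1OCCO1)[CH2:7][OH:9]`. As drawn, from left to right, this step is an uncatalysed transfer of two hydrogens from an alcohol to a carbonyl group.

Six named atoms take part: C5, O3 and H5 and H3 on the alcohol side, C7 and O9 on the aldehyde side. In methanol, C5 carries three hydrogens, one of them H5, and a single bond to O3. The hydroxyl oxygen O3 carries H3. Nothing but hydrogens and that oxygen sits on C5, and no group other than the hydroxyl group sits next to it. In the aldehyde, C7 is the carbonyl carbon. It carries one hydrogen, a double bond to O9 and a single bond to a neighbouring carbon. That neighbouring carbon is a stereocentre, and it bears a hydrogen, a methyl group and a dioxolane ring, which it joins at the ring carbon lying between the two ring oxygens. This ring has five members, two of them oxygen atoms, and it is an acetal of the aldehyde type.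

The account of the step can be read from the labels. The bond H5-C5 breaks, and the bond H5-C7 forms: H5 passes from carbon to carbon. The bond O3-H3 breaks, and the bond H3-O9 forms: H3 passes from oxygen to oxygen. Two bonds therefore form and two break. The bond C5-O3 rises to a double bond, and the bond C7-O9 drops to a single bond. The methanol carbon ends as the carbon of formaldehyde `[CH2:5]=[O:3]`, and the aldehyde ends as the primary alcohol `C[C@@H]([CH2:7][OH:9])C1OCCO1`, in which C7 carries two hydrogens and O9 carries the former H3. The stereocentre, its methyl group and the dioxolane ring stand beside the reacting atoms at both ends of the path, and the drawn configuration of the stereocentre is the same in the aldehyde and in the alcohol.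

A bond's progress is the share made of its change in Wiberg bond order from end to end of the path; the energies, electronic, in the gas phase, at B3LYP-D3(BJ)/def2-SVP, count from the complex of the two partners. 32.2 kcal/mol up to the saddle point, +6.3 kcal/mol from end to end of the path. The saddle point in numbers: H5-C7 1.34 Å (bond order 0.46), H3-O9 1.18 Å (bond order 0.45), H5-C5 1.33 Å (bond order 0.47) and O3-H3 1.20 Å (bond order 0.43). There the four forming and breaking bonds have come 50% of their way on the mean; in its class, 125 steps computed alike, the median is 51% and eight of ten lie between 48% and 53%: this step lies inside that span. Cut in two at their median reaction energy, +6.0 kcal/mol, these steps part so: the less uphill half has its saddle points at a median of 50%, the other half at 52%: in this class the bonds have come less far at the saddle points of the less uphill steps; this step is of the more uphill half. The 159 classes computed alike, cut in three by their median reaction energies: in the most downhill third (-108.0 kcal/mol to -34.6 kcal/mol) the classes' saddle points lie at a median of 26%, in the middle third at 39%, in the third at the uphill end (-9.5 kcal/mol to +38.3 kcal/mol) at 51%; this step's class, at +6.0 kcal/mol, is of the last third; for related steps textbooks know this direction, the more downhill the earlier the saddle point, as the Hammond postulate. A next step of this step's class has 3 points to allow for around the class's median: eight of ten or more of its steps keep within that; less far the less uphill that next step is.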